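`CC(C)(C)[C:4](=[CH2:1])[CH2:9][N+:3](C)(C)[O-:8]`

The nitrogen N3 of `[CH2:1]=[C:4]([CH2:9][N+:3](C)(C)[O-:8])C(C)(C)C` carries two methyl groups and the oxygen O8, with a formal plus charge on N3 and a formal minus charge on O8. N3 is also joined to the methylene carbon C9, which sits on C4; C4 bears a tert-butyl group and a double bond to the terminal methylene carbon C1. The product is `[CH2:9]=[C:4]([CH2:1][O:8][N:3](C)C)C(C)(C)C`. C1-O8 forms, C9-N3 breaks, C4-C9 rises to a double bond and C1-C4 drops to a single bond.

How hard should this shift be? The forecaster pictured one cyclic transition state through O8, N3, C9, C4 and C1, with no intermediate. The forecaster reasoned that the tert-butyl group on C4 would stand in the way of O8 on its approach to C1. That should push the barrier above that of a parent lacking the group.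

How much energy should the step release? The forecaster reasoned that trading a carbon-nitrogen bond for a carbon-oxygen bond should be roughly neutral. It argued that the release should come from erasing the separated charges of the reactant. The step should then be clearly downhill.

What, then, is the height of the barrier? Energies are given in electronic energy at ωB97M-V/def2-TZVP//B3LYP-D3(BJ)/def2-SVP in the gas phase, unless something else is named, and a barrier is counted from the reactant at its lowest located minimum. This rearrangement has a barrier in electronic energy above the reactant at its lowest located minimum at ωB97M-V/def2-TZVP//B3LYP-D3(BJ)/def2-SVP in the gas phase that comes to 23.9 kcal/mol. The blind forecast of 22.0 kcal/mol for the barrier in electronic energy above the reactant at its lowest located minimum at ωB97M-V/def2-TZVP//B3LYP-D3(BJ)/def2-SVP in the gas phase was 1.9 kcal/mol too low, which counts as a hit.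

What separates the two sides in energy? The rearrangement comes with a reaction energy of -12.5 kcal/mol in electronic energy between the separate, relaxed molecules of the two sides at ωB97M-V/def2-TZVP//B3LYP-D3(BJ)/def2-SVP in the gas phase. The blind forecast of -21.0 kcal/mol for the reaction energy in electronic energy between the separate, relaxed molecules of the two sides at ωB97M-V/def2-TZVP//B3LYP-D3(BJ)/def2-SVP in the gas phase was 8.5 kcal/mol too low.

What happens to the barrier at other levels of theory? On the geometries optimised at B3LYP-D3(BJ)/def2-SVP, the saddle point's and those of the minima on both sides, the barrier in electronic energy above the reactant at its lowest located minimum in the gas phase comes to 14.3 kcal/mol at B3LYP-D3(BJ)/def2-SVP, 15.7 kcal/mol at B3LYP/6-31G(d), 15.5 kcal/mol at B3LYP-D3(BJ)/def2-TZVP, 18.8 kcal/mol at PBE0-D3(BJ)/def2-TZVP and 23.9 kcal/mol at ωB97M-V/def2-TZVP.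

Each of these can be set beside the level that built the geometries. Going from B3LYP-D3(BJ)/def2-SVP to B3LYP/6-31G(d)//B3LYP-D3(BJ)/def2-SVP, in electronic energy in the gas phase, raises the barrier, counted from the reactant at its lowest located minimum, by 1.4 kcal/mol. Then, going from B3LYP-D3(BJ)/def2-SVP to B3LYP-D3(BJ)/def2-TZVP//B3LYP-D3(BJ)/def2-SVP, in electronic energy in the gas phase, raises the barrier, counted from the reactant at its lowest located minimum, by 1.2 kcal/mol. Finally, going from B3LYP-D3(BJ)/def2-SVP to PBE0-D3(BJ)/def2-TZVP//B3LYP-D3(BJ)/def2-SVP, in electronic energy in the gas phase, raises the barrier, counted from the reactant at its lowest located minimum, by 4.5 kcal/mol.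

And what does a surrounding continuum do to the barrier? Going from the gas phase to a conductor-like polarizable continuum model of acetonitrile at B3LYP-D3(BJ)/def2-SVP, in electronic energy, raises the barrier, counted from the reactant at its lowest located minimum, by 3.8 kcal/mol, and going from the gas phase to the SMD (solvation model based on density) continuum model of acetonitrile at B3LYP-D3(BJ)/def2-SVP, in electronic energy, raises the barrier, counted from the reactant at its lowest located minimum, by 3.1 kcal/mol. Next, going from the gas phase to a conductor-like polarizable continuum model of toluene at B3LYP-D3(BJ)/def2-SVP, in electronic energy, raises the barrier, counted from the reactant at its lowest located minimum, by 2.0 kcal/mol, and going from the gas phase to the SMD (solvation model based on density) continuum model of toluene at B3LYP-D3(BJ)/def2-SVP, in electronic energy, raises the barrier, counted from the reactant at its lowest located minimum, by 1.2 kcal/mol.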